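Start with what the drawing shows. In `C1CC1[N+:9](=[CH2:7])[O-:2]` a cyclopropyl ring sits on N9, and N9 also carries O2 and the methylene carbon C7. In `C[C:3](C)=[CH:6]C(F)(F)F` two methyl groups sit on C3, and the trifluoromethyl group sits on C6. The whole change as drawn is `C1CC1[N+:9](=[CH2:7])[O-:2].C[C:3](C)=[CH:6]C(F)(F)F>>C[C:3]1(C)[O:2][N:9](C2CC2)[CH2:7][C@H:6]1C(F)(F)F`.

As drawn, from left to right, this step is a 1,3-dipolar cycloaddition of a nitrone to an alkene.

Two new bonds must form, C7-C6 and O2-C3, and a ring of five atoms closes. C7-N9 and C6-C3 each drop to a single bond.

What has to be known first is how hard this join is. The forecaster reasoned that the two methyl groups on C3 should make the bond from O2 costly. It thought that the trifluoromethyl group should help the attack at C6 but that the dimethyl end would partly cancel the gain. The forecaster judged that the cyclopropyl group should slightly stabilise the starting structure and raise the barrier. It concluded that the barrier should stand above that of an addition to a simple unsubstituted alkene. For the far end of the path, the forecaster reasoned that turning pi bonds into sigma bonds in a new ring should release energy. It expected the two methyl groups and the loss of what it mistook for a conjugated alkene, in fact an isolated one, to reduce that gain.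

Which barrier, though, and counted from where? Here the level is ωB97M-V/def2-TZVP//B3LYP-D3(BJ)/def2-SVP in the gas phase, energies are told in electronic energy and a barrier is measured from the separated molecules, save where something else is named. The calculation finds a 10.0 kcal/mol barrier at ωB97M-V/def2-TZVP//B3LYP-D3(BJ)/def2-SVP in the gas phase, in electronic energy, above the separated molecules. The blind forecast of 17.0 kcal/mol for the barrier in electronic energy above the separated molecules at ωB97M-V/def2-TZVP//B3LYP-D3(BJ)/def2-SVP in the gas phase came out 7.0 kcal/mol too high.

Is a bare electronic energy enough? Zero-point energy is the vibrational energy that a molecule keeps even at absolute zero. With that term the saddle point has an 11.5 kcal/mol barrier at ωB97M-V/def2-TZVP//B3LYP-D3(BJ)/def2-SVP in the gas phase, in electronic energy with zero-point energy, above the separated molecules. Enthalpy is the next kind to ask about, and it brings a 10.9 kcal/mol barrier at ωB97M-V/def2-TZVP//B3LYP-D3(BJ)/def2-SVP in the gas phase, in enthalpy, above the separated molecules. Free energy comes next, with a 25.5 kcal/mol barrier at ωB97M-V/def2-TZVP//B3LYP-D3(BJ)/def2-SVP in the gas phase, in free energy (harmonic, 1 atm), above the separated molecules. What do the low modes do to that? Their other treatment yields a 25.9 kcal/mol barrier at ωB97M-V/def2-TZVP//B3LYP-D3(BJ)/def2-SVP in the gas phase, in free energy (low modes after Grimme, 1 atm), above the separated molecules.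

The standard state is one more choice to examine. Harmonic modes give a 23.7 kcal/mol barrier at ωB97M-V/def2-TZVP//B3LYP-D3(BJ)/def2-SVP in the gas phase, in free energy (harmonic, 1 M), above the separated molecules. The other treatment of the low modes gives a 24.0 kcal/mol barrier at ωB97M-V/def2-TZVP//B3LYP-D3(BJ)/def2-SVP in the gas phase, in free energy (low modes after Grimme, 1 M), above the separated molecules.

Must the count start from the separated molecules? The two partners also form a complex, which offers a second zero. From it there is a 17.4 kcal/mol barrier at ωB97M-V/def2-TZVP//B3LYP-D3(BJ)/def2-SVP in the gas phase, in electronic energy, above the complex of the two partners. In free energy that zero yields a 21.1 kcal/mol barrier at ωB97M-V/def2-TZVP//B3LYP-D3(BJ)/def2-SVP in the gas phase, in free energy (harmonic, 1 M), above the complex of the two partners.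

Where does the step lead? The path ends with a reaction energy of -28.0 kcal/mol at ωB97M-V/def2-TZVP//B3LYP-D3(BJ)/def2-SVP in the gas phase, in electronic energy, between the minima at the two ends of the path. The geometry calculation has a reaction energy of -22.2 kcal/mol at B3LYP-D3(BJ)/def2-SVP in the gas phase, in electronic energy, between the minima at the two ends of the path. The final count is a reaction energy of -36.8 kcal/mol at ωB97M-V/def2-TZVP//B3LYP-D3(BJ)/def2-SVP in the gas phase, in electronic energy, between the separate, relaxed molecules of the two sides. The blind forecast of -23.0 kcal/mol for the reaction energy in electronic energy between the separate, relaxed molecules of the two sides at ωB97M-V/def2-TZVP//B3LYP-D3(BJ)/def2-SVP in the gas phase came out 13.8 kcal/mol too high.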